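Let us start at the whiteboard with what the forecaster had in front of it: the drawn structures, the list of bonds that change, the method and the medium, and the questions. What it lacked was any computed energy, length or bond order. We keep that division in mind while we go through the case.

Here is the reaction as drawn: `[CH:5]#[N+:2][CH2-:9].C[C:1](C(F)(F)F)=[CH2:8]>>C[C@:1]1(C(F)(F)F)[CH2:9][N:2]=[CH:5][CH2:8]1`. For names, partner A is `[CH:5]#[N+:2][CH2-:9]`, which bears N2, C5 and C9, and partner B is `[CH2:8]=[C:1](C)C(F)(F)F`, which bears C1 and C8. In partner A the three atoms C5, N2 and C9 stand in a row, with a formal positive charge on N2 and a formal negative charge on C9. In partner B the carbon C1 carries a methyl group and a trifluoromethyl group, while C8 is a plain methylene end. The bond C5-C8 forms and the bond C9-C1 forms, so a ring closes. The product `C[C@@:1]1(C(F)(F)F)[CH2:8][CH:5]=[N:2][CH2:9]1` is a five-membered ring with one nitrogen in it, and C1 ends up bonded to four carbons.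

Now the reasoning from the structures alone. The forecaster pictured partner A as a nucleophilic three-atom unit adding across the double bond of partner B. It reasoned that the trifluoromethyl group should pull electron density out of the alkene and should make the pairing favourable, so that the barrier should be low. The forecaster argued that C9 would have to attack the substituted carbon C1, which would have to become a quaternary centre. That cost was expected to keep the barrier from vanishing. For the geometry, the forecaster expected the contact between C5 and the open methylene end C8 to be the tighter of the two. The contact at C1 should, it thought, stay long. The forecaster reasoned that a strong release of energy and a low barrier would go with forming bonds still distant from their final lengths, and it expected both partners to be only slightly deformed. From that it concluded that the saddle point would lie early on the path.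

We turn to the optimised saddle point, and we take the geometry bond by bond. On the methylene side the calculation finds a C5-C8 distance of 2.36 Å at the transition state. The forecast of 2.20 Å for C5-C8 was 0.16 Å too short. On the side of the carbon that bears the two groups, the structure has a C9-C1 distance of 2.57 Å. For this second contact, the forecast of 2.60 Å for C9-C1 was 0.03 Å too long, which counts as a hit.

Next we ask how much bonding these distances carry. A word on definitions: by bond order is meant the Wiberg bond order in the IAO basis, by charge the IAO charge, at B3LYP-D3(BJ)/def2-SVP. In those terms, C5-C8 has covered 27% of the way to its product bond order at the transition state, and C9-C1 has covered 21% of the way to its product bond order. We also note that on average the two forming bonds stand at 24% of their change in bond order. On the position of the saddle point along the path, the blind forecast that the transition state would be early holds: the saddle point is early.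

That leaves the height of the climb. Our convention for energies: barriers are counted from the complex of the two partners; unless something else is named they are given in electronic energy, in the gas phase, at ωB97M-V/def2-TZVP//B3LYP-D3(BJ)/def2-SVP. At the far end of the path, the ring closure comes with a reaction energy in electronic energy between the minima at the two ends of the path at ωB97M-V/def2-TZVP//B3LYP-D3(BJ)/def2-SVP in the gas phase that comes to -74.5 kcal/mol. For the climb itself the computed profile shows a barrier in electronic energy above the complex of the two partners at ωB97M-V/def2-TZVP//B3LYP-D3(BJ)/def2-SVP in the gas phase that comes to 9.0 kcal/mol. Regarding this energy, the blind forecast of 9.0 kcal/mol for the barrier in electronic energy above the complex of the two partners at ωB97M-V/def2-TZVP//B3LYP-D3(BJ)/def2-SVP in the gas phase was exactly right, which counts as a hit.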